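`O=C[CH:6]=[C:7]=[CH:4][CH:3]=O`

Question: how does the formyl group on C4 of `O=C[CH:6]=[C:7]=[CH:4][CH:3]=O` move to C6, where on the path does the transition state lie, and how high is the barrier?

Read the structures as drawn. In the reactant, written with labels as `O=C[CH:6]=[C:7]=[CH:4][CH:3]=O`, three carbons form a cumulated chain: C6, C7 and C4. Each end of that chain carries one hydrogen and one formyl group. The formyl carbon on C4 is C3; the formyl group on C6 keeps its place throughout. In the product `O=C[CH:6]([C:7]#[CH:4])[CH:3]=O` the carbon C6 bears both formyl groups and an ethynyl group made of C7 and C4. Two bonds carry the move: C3-C6 forms and C3-C4 breaks. In the chain, C6-C7 drops to a single bond, and C4-C7 goes from a double bond as drawn to a triple bond as drawn. At the transition state the reacting atoms C3, C4, C7 and C6 form a ring of four atoms.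

What would one expect from the structures alone? The forecaster reasoned that both formyl groups are conjugated with the cumulated chain in the reactant and that both of them give this up in the product. It therefore expected the product to be the less stable side, so the transition state should be late. The forecaster pictured the migrating carbon passing over C7 with poor overlap, and it mistakenly thought that a formyl group should be a weak migrating group, though in sigmatropic shifts formyl is generally a good one. An unassisted shift of this kind was expected to carry a high barrier. The forecaster argued that C3-C4 would have to stretch before C3 could reach C6, so the breaking should run ahead of the forming. With a single saddle point and nothing in between, the path was expected to run in one stage.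

Now follow the path from the reactant end. Two conventions are needed: barriers are counted from the minimum at the reactant end of the path; unless something else is named they are given in electronic energy, in the gas phase, at B3LYP-D3(BJ)/def2-SVP, and by bond order is meant the Wiberg bond order in the IAO basis. Look at where C3 stands between its old partner and its new one: at 25% of the stretch of the path in which the bonds change the electronic energy at B3LYP-D3(BJ)/def2-SVP in the gas phase is 21.5 kcal/mol above the minimum at the reactant end of the path, with C3-C6 at 2.78 Å (bond order 0.05), C3-C4 at 1.54 Å (0.90).

Where does the top of the path come? In the calculation, the transition state comes at 65% of the stretch of the path in which the bonds change. The climb to that point is a barrier in electronic energy above the minimum at the reactant end of the path at B3LYP-D3(BJ)/def2-SVP in the gas phase that comes to 60.2 kcal/mol. A single-point energy on the same geometries yields a barrier in electronic energy above the minimum at the reactant end of the path at ωB97M-V/def2-TZVP//B3LYP-D3(BJ)/def2-SVP in the gas phase that comes to 59.9 kcal/mol. On the height, the blind forecast of 58.0 kcal/mol for the barrier in electronic energy above the minimum at the reactant end of the path at B3LYP-D3(BJ)/def2-SVP in the gas phase lies 2.2 kcal/mol under the calculated value. As for the place of the saddle point, the blind forecast that the transition state would be late does not hold: judged by how far the bond changes have come, the transition state is central.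

Beyond the top, look again at the two bonds of C3: at 75% of the stretch of the path in which the bonds change the electronic energy at B3LYP-D3(BJ)/def2-SVP in the gas phase is 54.5 kcal/mol above the minimum at the reactant end of the path, with C3-C6 at 1.99 Å (bond order 0.52), C3-C4 at 2.30 Å (0.18).

Two questions remain, the sequence of the two bonds and the number of stages. The blind forecast that C3-C4 would change before C3-C6 along the path has the numbers leaning its way: the bond orders put C3-C4 ahead, though not by enough on every measure for a firm call. Concerning the stages, the forecast that the path would run in one stage holds: along the path the bonds change in one stage.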